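Which bonds change when a fluorinated triazine meets a terminal alkyne, and how high is the barrier of that step in two kinds of calculation? The reaction as drawn is `F[c:8]1nc[cH:3][n:4][n:1]1.COc1ccccc1C[C:2]#[CH:6]>>COc1ccccc1C[c:2]1[c:8](F)nc[cH:3][cH:6]1.[N:4]#[N:1]`. Fluorine sits on C8 of the triazine, and C8 is bonded to N1 and to the third ring nitrogen. Hydrogen sits on C3, which is bonded to N4. On the alkyne, C6 carries hydrogen and C2 carries a methylene group, which links it to a benzene ring with a methoxy group on the neighbouring ring carbon. The step drawn here, read from left to right, is a Diels-Alder reaction of a triazine or pyridazine with an alkyne in which dinitrogen leaves in the same kinetic step. From the saddle point the path followed at this level leads down to the aromatic ring and dinitrogen and passes the bicyclic adduct's geometry without stopping at a minimum. In the six-membered triazine ring, N1 and N4 are neighbours, and C8 and C3 are the ring carbons bonded to them. The new bond C8-C2 forms between the carbon bearing fluorine and the alkyne carbon bearing the methylene group. The new bond C3-C6 forms between the ring carbon bearing hydrogen and the alkyne carbon bearing hydrogen. C8-N1 breaks and N4-C3 breaks, and N1 and N4 leave as dinitrogen, `N#N`. New in the product `COc1ccccc1C[c:2]1[cH:6][cH:3]cn[c:8]1F` is a six-membered ring of five carbons and one nitrogen, in which C8 bears fluorine and C2 bears the methylene group. Barriers from the separated molecules, in electronic energy, in the gas phase, on geometries optimised at B3LYP-D3(BJ)/def2-SVP. From B3LYP/def2-SVP to B3LYP-D3(BJ)/def2-SVP this step's barrier goes from 26.0 kcal/mol to 17.6 kcal/mol: by -8.4 kcal/mol. Among the 296 steps of its class computed alike the median move is -10.0 kcal/mol; between -11.9 kcal/mol and -8.5 kcal/mol lie eight of ten: this step lies over the upper end of that span. The barrier at B3LYP-D3(BJ)/def2-SVP of a next step computed alike is estimated by its barrier at B3LYP/def2-SVP with the class's median added, give or take 1.9 kcal/mol: eight of ten or more of the steps counted came within the allowance. With no median added, this step's two barriers, 26.0 kcal/mol and 17.6 kcal/mol, are 8.4 kcal/mol apart; counting the median in, the sum is 16.0 kcal/mol, the distance 1.6 kcal/mol: within the allowance; the allowance is the longer of the span's two sides from the median, so a step beyond the end nearer the median can still lie within the allowance. The 296 steps counted do not include this step.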